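`N#C[C:5]1=[C:8](c2c(F)c(F)c(F)c(F)c2F)[C@H:1]2O[C@@H:3]1[CH:6]=[CH:4]2`

Which groups sit on the reacting atoms? A cyano group stands on C5 and a pentafluorophenyl group on C8, and these two carbons share a double bond. C8 is joined to the bridgehead C1, and C5 to the bridgehead C3. Each bridgehead carries one hydrogen, and the two share the ring oxygen. The second bridge, of C4 and C6, carries hydrogens alone.

The reaction as drawn is `N#C[C:5]1=[C:8](c2c(F)c(F)c(F)c(F)c2F)[C@H:1]2O[C@@H:3]1[CH:6]=[CH:4]2>>N#C[c:5]1[c:8](-c2c(F)c(F)c(F)c(F)c2F)[cH:1]o[cH:3]1.[CH:4]#[CH:6]`.

As drawn, from left to right, this step is a retro-Diels-Alder loss of an alkyne from a 7-oxanorbornadiene to a furan.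

What has to change? Two bonds break, C1-C4 and C3-C6, and the bridge of C4 and C6 leaves as an alkyne. What stays behind is a furan with the cyano and pentafluorophenyl groups on neighbouring carbons.

What might this cost? The forecaster reasoned that the furan growing along the path should ease the climb. Releasing unsubstituted acetylene should work against that. The forecaster judged that forming the furan would only partly pay for turning one cyclic adduct into two molecules with a new triple bond; it expected an uphill reaction energy. It guessed a figure for each of the two quantities.

How high is the saddle point? Energies are given in electronic energy at ωB97M-V/def2-TZVP//B3LYP-D3(BJ)/def2-SVP in the gas phase, unless something else is named, and a barrier is counted from the reactant at its lowest located minimum. The computed climb comes out as a 43.2 kcal/mol barrier in electronic energy above the reactant at its lowest located minimum at ωB97M-V/def2-TZVP//B3LYP-D3(BJ)/def2-SVP in the gas phase. The blind forecast of 33.0 kcal/mol for the barrier in electronic energy above the reactant at its lowest located minimum at ωB97M-V/def2-TZVP//B3LYP-D3(BJ)/def2-SVP in the gas phase was 10.2 kcal/mol too low.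

What happens to that figure in other kinds of energy? Zero-point energy is the energy of vibration that every molecule keeps even in its lowest vibrational state. With that term in place, the saddle point shows a 39.8 kcal/mol barrier in electronic energy with zero-point energy above the reactant at its lowest located minimum at ωB97M-V/def2-TZVP//B3LYP-D3(BJ)/def2-SVP in the gas phase. Enthalpy brings a 40.5 kcal/mol barrier in enthalpy above the reactant at its lowest located minimum at ωB97M-V/def2-TZVP//B3LYP-D3(BJ)/def2-SVP in the gas phase. Free energy in the harmonic treatment yields a 38.9 kcal/mol barrier in free energy (harmonic, 1 atm) above the reactant at its lowest located minimum at ωB97M-V/def2-TZVP//B3LYP-D3(BJ)/def2-SVP in the gas phase. Treating the low modes after Grimme leads to a 39.2 kcal/mol barrier in free energy (low modes after Grimme, 1 atm) above the reactant at its lowest located minimum at ωB97M-V/def2-TZVP//B3LYP-D3(BJ)/def2-SVP in the gas phase. The standard state is the remaining thing to vary, with a 38.9 kcal/mol barrier in free energy (harmonic, 1 M) above the reactant at its lowest located minimum at ωB97M-V/def2-TZVP//B3LYP-D3(BJ)/def2-SVP in the gas phase beside a 39.2 kcal/mol barrier in free energy (low modes after Grimme, 1 M) above the reactant at its lowest located minimum at ωB97M-V/def2-TZVP//B3LYP-D3(BJ)/def2-SVP in the gas phase.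

From where is the climb counted? The minimum at the reactant end of the path is a starting point of its own. Counted from there, the calculation has a 42.2 kcal/mol barrier in electronic energy above the minimum at the reactant end of the path at ωB97M-V/def2-TZVP//B3LYP-D3(BJ)/def2-SVP in the gas phase.

Where does the step lead? The step has a reaction energy in electronic energy between the minima at the two ends of the path at B3LYP-D3(BJ)/def2-SVP in the gas phase that comes to 12.9 kcal/mol. It also has a reaction energy in electronic energy between the minima at the two ends of the path at ωB97M-V/def2-TZVP//B3LYP-D3(BJ)/def2-SVP in the gas phase that comes to 14.5 kcal/mol. Then comes a reaction energy in electronic energy between the separate, relaxed molecules of the two sides at ωB97M-V/def2-TZVP//B3LYP-D3(BJ)/def2-SVP in the gas phase that comes to 18.7 kcal/mol. The blind forecast of 12.0 kcal/mol for the reaction energy in electronic energy between the separate, relaxed molecules of the two sides at ωB97M-V/def2-TZVP//B3LYP-D3(BJ)/def2-SVP in the gas phase was 6.7 kcal/mol too low.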